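Exam question: follow the step `C[S:9]C.C[CH:4](C)[S+:7](C)C>>C[S+:9](C)[CH:4](C)C.C[S:7]C` from left to right along its path, and state where the transition state lies, in which order the bonds change and how high the barrier is.

The answer begins with the groups as drawn. On the left, C4 carries one hydrogen and two methyl groups, and its fourth bond goes to S7. S7 carries two methyl groups besides C4 and bears the formal positive charge. S9 stands in the neutral molecule, between two methyl groups, and has no bond to C4. On the right, C4 keeps its hydrogen and its two methyl groups, its fourth bond goes to S9, and S9 bears the formal positive charge, while S7 is neutral between its two methyl groups. Leave the labels out and both sides show `CSC` and `CC(C)[S+](C)C`. S9 and S7 each hold two methyl groups on both sides of the arrow, so the only group that changes its sulfur is the one built on C4. Two bonds change, and both sit at C4: S9-C4 forms and C4-S7 breaks. No other bond changes: the hydrogen on C4 and every methyl group keep their bonds.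

The step drawn here, read from left to right, is a bimolecular transfer of an alkyl group from an onium salt to a sulfide.

The path has a single stage. Two conventions come next. Energies are given in electronic energy at B3LYP-D3(BJ)/ma-def2-SVP (with p functions on hydrogen) in a conductor-like polarizable continuum model of acetonitrile and a barrier is counted from the complex of the two partners, unless something else is named; the geometries were optimised in that medium too. Bond orders are Wiberg bond orders in the IAO basis and charges are IAO charges.

The distances to look at are those from C4 to S9 and from C4 to S7: at 2% of the stretch of the path in which the bonds change, the electronic energy at B3LYP-D3(BJ)/ma-def2-SVP (with p functions on hydrogen) in a conductor-like polarizable continuum model of acetonitrile is 8.6 kcal/mol above the complex of the two partners, with S9-C4 at 3.04 Å (bond order 0.03), C4-S7 at 2.05 Å (0.83).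

Where does the transition state lie? 50% of the stretch of the path in which the bonds change lies before the transition state. How far have the bond changes come at that point? Judged by how far the bond changes have come at the transition state, 50% on average (under 40% early, over 60% late), the transition state is central; the per cent of the stretch says where it lies on the way, which is another measure.

How high does the transition state stand? The calculation finds a barrier that comes to 21.8 kcal/mol in electronic energy above the complex of the two partners at B3LYP-D3(BJ)/ma-def2-SVP (with p functions on hydrogen) in a conductor-like polarizable continuum model of acetonitrile. Beside it stands a barrier that comes to 28.6 kcal/mol in electronic energy above the complex of the two partners at ωB97M-V/def2-TZVP//B3LYP-D3(BJ)/ma-def2-SVP (with p functions on hydrogen) in a conductor-like polarizable continuum model of acetonitrile.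

Do the two bonds change together or one after the other? Along the path C4-S7 changes before S9-C4. How far along the stretch does each bond come to the midpoint of its change? C4-S7 reaches half of its change at 40% of the stretch of the path in which the bonds change, and S9-C4 reaches half of its change at 60% of that stretch.

S9-C4 and C4-S7 are the bonds to read again beyond the transition state: at 75% of the stretch of the path in which the bonds change, the electronic energy at B3LYP-D3(BJ)/ma-def2-SVP (with p functions on hydrogen) in a conductor-like polarizable continuum model of acetonitrile is 17.6 kcal/mol above the complex of the two partners, with S9-C4 at 2.31 Å (bond order 0.63), C4-S7 at 2.82 Å (0.11).

At 75% of that stretch the path is not yet at its end: the energy there lies 17.6 kcal/mol above the minimum at the product end of the path. The step has a reaction energy of 0.0 kcal/mol in electronic energy between the minima at the two ends of the path at B3LYP-D3(BJ)/ma-def2-SVP (with p functions on hydrogen) in a conductor-like polarizable continuum model of acetonitrile.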